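`C=C/[CH:4]=[CH:8]\[CH:7]=[CH:9]/[CH2:6]C1CCC1>>C=C[CH2:4]/[CH:8]=[CH:7]\[CH:9]=[CH:6]\C1CCC1`

`C=C/[CH:4]=[CH:8]\[CH:7]=[CH:9]/[CH2:6]CO>>C=C[CH2:4]/[CH:8]=[CH:7]\[CH:9]=[CH:6]\CO`

The two reactions drawn here belong to one class: read from left to right, each is a [1,5]-sigmatropic hydrogen shift.

The cyclobutyl member and the hydroxymethyl member share their entire reacting framework. Each reactant is an open-chain conjugated triene: a terminal vinyl group stands on C4, C8-C4 and C9-C7 are drawn as double bonds, C7-C8 as the single bond between them, and C9 is joined by a single bond to the methylene carbon C6, which carries H6. In both members the same bonds change: the H6-C4 bond forms, the H6-C6 bond breaks, C6-C9 and C7-C8 rise to double bonds, and C8-C4 and C9-C7 drop to single bonds. The one group that is changed sits on C6, the atom that loses H6, and it takes part in none of these bonds. In the cyclobutyl member that group is a cyclobutyl ring, attached through one of its ring carbons. In the hydroxymethyl member it is a hydroxymethyl group, attached through its carbon, which also bears the hydroxyl. Each product is an open chain with three carbon-carbon double bonds: C4 is now a methylene carbon between the vinyl group and a conjugated diene, and the changed group stands on C6 at the end of that diene.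

A barrier means, for both members, the height above the reactant at its lowest located minimum; electronic energy and the gas phase apply to every barrier here; which barrier is the lower is said only for gaps over 1.0 kcal/mol; no structure is optimised anew for either level: the geometries are those of B3LYP-D3(BJ)/def2-SVP.

The barriers at M06-2X/def2-TZVP are 42.5 kcal/mol for the cyclobutyl member and 45.8 kcal/mol for the hydroxymethyl member: the cyclobutyl member has the lower barrier, by 3.3 kcal/mol.

For the cyclobutyl member the barrier at ωB97M-V/def2-TZVP is 41.9 kcal/mol, for the hydroxymethyl member it is 44.8 kcal/mol, a gap of 2.9 kcal/mol with the cyclobutyl member as the lower.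

Going from M06-2X/def2-TZVP to ωB97M-V/def2-TZVP, the barrier of the cyclobutyl member moves by -0.6 kcal/mol, that of the hydroxymethyl member by -1.0 kcal/mol; with its sign, as the hydroxymethyl member's barrier less the cyclobutyl member's, the gap reads +3.3 kcal/mol and then +2.9 kcal/mol: a move of 0.4 kcal/mol.

Taking the counted pairs of the class together, 243 pairs of 139 reactions, a single barrier moves by a median of 0.2 kcal/mol, the gap of a pair by a median of 0.2 kcal/mol, signs left aside; eight of ten gaps stay within 0.5 kcal/mol; 111 of the pairs have a gap that is called at M06-2X/def2-TZVP: at ωB97M-V/def2-TZVP the order is kept in 102 of these, turned round in none and too close to call in 9; the class's count takes in this pair too.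

With a further pair of the class in view, the gap at ωB97M-V/def2-TZVP is usually found within 0.5 kcal/mol of the gap at M06-2X/def2-TZVP; a barrier's own median move, 0.2 kcal/mol, does not exceed a gap's 0.2 kcal/mol; none of these numbers says how accurate either level is.

This pair's gap moves by 0.4 kcal/mol, within the allowance of 0.5 kcal/mol; and the order stands: the lower barrier is the cyclobutyl member's at M06-2X/def2-TZVP and at ωB97M-V/def2-TZVP.

How often such an estimate holds was counted on some computed cases of the class; for further cases it may hold less often.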